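Seeing `C1C(N(c2nc(C)c(C(N(CC=C)C[CH:1]=[CH2:5])=O)n2C1)c1c(C)cc(C)cc1C)=O.C1CCCCC1[C:6]#[N+:7][O-:8]>>C1C(N(c2c(cc(C)cc2C)C)c2nc(C)c(C(N(CC=C)C[C@H:1]3[CH2:5][C:6](C4CCCCC4)=[N:7][O:8]3)=O)n2C1)=O`, the forecaster thought the terminal carbon C5 to be the more accessible end of the alkene. The forecaster had the structures, the changing bonds, the method and what was asked, and no number.

In kind, the step is a cycloaddition of a nitrile oxide to a terminal alkene.

What does the drawing give? In the substrate the amide nitrogen carries two allyl arms, and C1 and C5 are the alkene carbons of one of them. C1 is joined to the methylene group on that nitrogen, and C5 is the terminal carbon. In the cyclohexyl nitrile oxide the cyclohexyl ring stands on C6, C6 is joined to N7, and N7 is joined to O8. In the product C5-C6 and C1-O8 are new bonds, C5-C1 becomes single, and C6-N7 goes from triple to double. The other allyl arm is drawn unchanged.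

What lengths should the new bonds have at the transition state? The forecaster reasoned that the nitrile oxide carbon C6 would carry the larger orbital coefficient. It reasoned that the oxygen O8 would reach the substituted carbon C1 later. The forecaster expected C5-C6 to be the shorter of the two bonds at the saddle point.

How high should the barrier be? The forecaster judged the alkene essentially unactivated. It reasoned that the amide nitrogen would exert only a mild inductive pull through the methylene group. The forecaster assumed that bending the linear nitrile oxide and pyramidalizing the alkene carbons would be the main cost. The forecaster reasoned that the partners would give up some of their mutual binding at the saddle point, and that this should add to the barrier.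

Now for the calculation. Energies and structures stem from OrbMol v2 (a neural network potential). The potential imitates ωB97M-V/def2-TZVPD. Geometries and energies both carry a correction from a small network taught on related steps at the potential's target DFT level. Throughout, barriers are counted from the two partners' complex, as gas-phase electronic energy.

How large is the barrier, then? The calculation gives a barrier that comes to 17.8 kcal/mol. The blind guess of 17.0 kcal/mol for the barrier lies 0.8 kcal/mol under the calculated value. The start is one located arrangement of the partners, in one conformer, which need not be the lowest.

And the energy of the whole step? Here the computed structures yield an energy change of -44.0 kcal/mol from the first minimum to the last.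

GFN2-xTB gave both the charges and the Wiberg bond orders. How far have the bonds changed at the saddle point? The two new bonds show a bond order of 0.26 for C5-C6 at the transition state and a bond order of 0.18 for C1-O8. Alongside them stand a bond order of 1.70 for C5-C1, a bond order of 2.11 for C6-N7 and a bond order of 1.34 for N7-O8.

What remains is the question of the lengths. The carbon-carbon bond comes out with C5-C6 at 1.51 Å in the path's last minimum and a C5-C6 distance of 2.17 Å in the transition structure. The guess of 2.21 Å for C5-C6 is 0.04 Å longer than the calculated value.

The carbon-oxygen bond has C1-O8 measuring 1.44 Å at the product end and a C1-O8 distance of 2.30 Å in the transition state. The forecast of 2.41 Å for C1-O8 is 0.11 Å longer than the calculated value.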